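`C#[C:6][CH2:8][CH:9](C)[C:7](C)=O`

Three bonds carry this step. C7-C6 forms, C9-C7 breaks and C8-C6 breaks. The fourth bond of the set, C9-C8, is drawn single in the starting ketone and double in the alkene that leaves.

The starting material is `C#[C:6][CH2:8][CH:9](C)[C:7](C)=O`. In it the alkyne carbon C6 is joined to the methylene C8, C8 to the methine C9, and C9 carries both a methyl group and the acetyl carbon C7. The products are `C[CH:9]=[CH2:8]` and `C#[C:6][C:7](C)=O`. Reading one side against the other, the two-carbon unit C8 and C9 is cut out of the chain as propene, and the ethynyl group and the acetyl group that it used to hold apart are now joined to each other directly. At the saddle point the reacting atoms C6, C7, C9 and C8 form a ring of four atoms.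

The saddle point and the minima on both sides were optimised at B3LYP-D3(BJ)/def2-SVP, and the other levels are single points on those structures. For somebody who wants to use such a number, the open questions are plain ones. How high is the barrier for cutting two carbon-carbon bonds while making one? How much does the answer depend on the level that is quoted with it? A word on conventions comes before any energy: what follows is electronic energy at B3LYP-D3(BJ)/def2-SVP in the gas phase wherever nothing else is named, with each barrier counted from the minimum at the reactant end of the path.

The shifts come next, one level at a time, each counted from the level of the geometries. Taking the dispersion-free counterpart in the same basis set as the starting comparison, going from B3LYP-D3(BJ)/def2-SVP to B3LYP/def2-SVP//B3LYP-D3(BJ)/def2-SVP, in electronic energy in the gas phase, moves the barrier, counted from the minimum at the reactant end of the path, by 0.1 kcal/mol, which counts as about the same. The next level changes both the functional and the basis set, and here going from B3LYP-D3(BJ)/def2-SVP to M06-2X/def2-TZVP//B3LYP-D3(BJ)/def2-SVP, in electronic energy in the gas phase, raises the barrier, counted from the minimum at the reactant end of the path, by 4.7 kcal/mol. For the remaining level, going from B3LYP-D3(BJ)/def2-SVP to ωB97M-V/def2-TZVP//B3LYP-D3(BJ)/def2-SVP, in electronic energy in the gas phase, raises the barrier, counted from the minimum at the reactant end of the path, by 5.3 kcal/mol.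

Now the barriers themselves, in the same order of levels. For the cleavage of the ketone into propene and the ynone, with the saddle point and the minima on both sides kept as optimised at B3LYP-D3(BJ)/def2-SVP, the barrier in electronic energy above the minimum at the reactant end of the path in the gas phase comes to 86.7 kcal/mol at B3LYP-D3(BJ)/def2-SVP, 86.7 kcal/mol at B3LYP/def2-SVP, 91.3 kcal/mol at M06-2X/def2-TZVP and 92.0 kcal/mol at ωB97M-V/def2-TZVP.

What does the step cost or give back from end to end? The geometry's own level yields a 25.7 kcal/mol reaction energy in electronic energy between the minima at the two ends of the path at B3LYP-D3(BJ)/def2-SVP in the gas phase. The single point with the same basis set comes to a 23.7 kcal/mol reaction energy in electronic energy between the minima at the two ends of the path at B3LYP/def2-SVP//B3LYP-D3(BJ)/def2-SVP in the gas phase. The third level in the list has a 27.1 kcal/mol reaction energy in electronic energy between the minima at the two ends of the path at M06-2X/def2-TZVP//B3LYP-D3(BJ)/def2-SVP in the gas phase. The fourth closes the list with a 26.7 kcal/mol reaction energy in electronic energy between the minima at the two ends of the path at ωB97M-V/def2-TZVP//B3LYP-D3(BJ)/def2-SVP in the gas phase.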